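In the azide `C=C[N:4]=[N+:2]=[N-:5]` a vinyl group sits on N4, N2 is the central nitrogen with the formal positive charge, and N5 at the other end carries the formal negative charge and no substituent. In the alkene `CC(C)[C:3](C)=[CH2:7]` C3 bears a methyl and an isopropyl group, while C7 is a bare methylene end. Each end of the azide can meet either end of the alkene, and in both pairings two bonds form and a ring of five atoms closes. One pairing, named substituted carbon at substituted nitrogen, forms N4-C3 and N5-C7: `C=C[N:4]=[N+:2]=[N-:5].CC(C)[C:3](C)=[CH2:7]>>C=C[N:4]1[N:2]=[N:5][CH2:7][C@@:3]1(C)C(C)C`. The other pairing, named substituted carbon at terminal nitrogen, forms N4-C7 and N5-C3 and leads to `C=C[N:4]1[N:2]=[N:5][C@@:3](C)(C(C)C)[CH2:7]1`. In both, C3-C7 drops to a single bond and N4-N2 drops to a single bond. The vinyl group stays on N4 throughout, with its double bond drawn as in the azide, and C3 keeps its methyl and isopropyl groups.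

The forecaster reasoned that the alkene would act through its highest occupied orbital and the azide through its lowest unoccupied one, since the alkene would bring no acceptor group. The forecaster expected that the occupied orbital would be polarized toward C7 and that the empty orbital would have its largest lobe on N5. Matching these lobes would place N5 on C7 and N4 on C3. Positive character on C3 should also favour that arrangement, and the rival pairing would put such character on the primary C7. The forecaster thought that joining C3 to N4 would bring a penalty of its own, since C3 would become quaternary next to the nitrogen bearing the vinyl group. The forecaster expected that the electronic preference would outweigh this penalty, and that the substituted carbon at substituted nitrogen path would have the lower barrier by a gap trimmed by the penalty.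

Unless something else is named, an energy here is an electronic energy at ωB97M-V/def2-TZVP on geometries from B3LYP-D3(BJ)/def2-SVP in the gas phase and a barrier is counted from the separated molecules. On the two barriers: the blind forecast that the substituted carbon at substituted nitrogen path would have the lower barrier holds: the barrier in electronic energy above the separated molecules at ωB97M-V/def2-TZVP//B3LYP-D3(BJ)/def2-SVP in the gas phase on the substituted carbon at substituted nitrogen path, 19.3 kcal/mol, is lower than that on the substituted carbon at terminal nitrogen path, 21.1 kcal/mol. The blind forecast of 2.5 kcal/mol for the gap by which the substituted carbon at substituted nitrogen path would lie below the other, both barriers taken in electronic energy above the separated molecules at ωB97M-V/def2-TZVP//B3LYP-D3(BJ)/def2-SVP in the gas phase, came out 0.7 kcal/mol too large, which counts as a hit.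

By bond order is meant the Wiberg bond order in the IAO basis, by charge the IAO charge, at B3LYP-D3(BJ)/def2-SVP. The two transition states share one shape: the reacting atoms form a ring of five atoms. The transition state is early in both paths. How far have the new bonds come at the saddle point? N4-C3 stands at 28% of its change in bond order at the transition state of the substituted carbon at substituted nitrogen path, and N5-C7 stands at 39% of its change in bond order. On the rival path, N4-C7 stands at 32% of its change in bond order at the transition state of the substituted carbon at terminal nitrogen path, and N5-C3 stands at 35% of its change in bond order.

The substituted carbon at substituted nitrogen path is favoured over the substituted carbon at terminal nitrogen path, of the paths computed: the barrier in electronic energy above the separated molecules at ωB97M-V/def2-TZVP//B3LYP-D3(BJ)/def2-SVP in the gas phase of the substituted carbon at terminal nitrogen path lies 1.8 kcal/mol above that of the substituted carbon at substituted nitrogen path.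

Charges at the saddle points set the two paths side by side once more. On N4, the charge on N4 at the transition state of the substituted carbon at terminal nitrogen path, -0.17 e, is more positive than that at the transition state of the substituted carbon at substituted nitrogen path, -0.20 e. On N5 the two paths show a charge of -0.14 e on N5 at the transition state of the substituted carbon at substituted nitrogen path and a charge of -0.16 e on N5 at the transition state of the substituted carbon at terminal nitrogen path. At the alkene, the path joining C3 to N4 shows a charge of 0.08 e on C3 at the transition state of the substituted carbon at substituted nitrogen path and a charge of -0.30 e on C7. The path joining C3 to N5 shows a charge of 0.03 e on C3 at the transition state of the substituted carbon at terminal nitrogen path and a charge of -0.25 e on C7.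

The two rings differ in where the quaternary carbon stands: in `C=C[N:4]1[N:2]=[N:5][CH2:7][C@@:3]1(C)C(C)C` C3 is bonded to the nitrogen bearing the vinyl group, and in `C=C[N:4]1[CH2:7][C@:3](C)(C(C)C)[N:5]=[N:2]1` it is bonded to N5. For the overall step, the reaction energy in electronic energy between the separate, relaxed molecules of the two sides at ωB97M-V/def2-TZVP//B3LYP-D3(BJ)/def2-SVP in the gas phase on the substituted carbon at substituted nitrogen path, -32.4 kcal/mol, is higher than that on the substituted carbon at terminal nitrogen path, -35.3 kcal/mol. The two transition states can be compared once more: the barrier in electronic energy above the separated molecules at B3LYP-D3(BJ)/def2-SVP in the gas phase on the substituted carbon at substituted nitrogen path, 12.4 kcal/mol, is lower than that on the substituted carbon at terminal nitrogen path, 14.2 kcal/mol.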